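`CC(C)[C:2]#[N+:3][O-:4].C/[CH:9]=[CH:6]/C>>CC(C)[C:2]1=[N:3][O:4][C@H:6](C)[C@H:9]1C`

`CC(C)[C:2]#[N+:3][O-:4].C/[CH:9]=[CH:6]/Br>>CC(C)[C:2]1=[N:3][O:4][C@H:6](Br)[C@H:9]1C`

As drawn, from left to right, either reaction is a 1,3-dipolar cycloaddition of a nitrile oxide to an alkene.

Same in the methyl member and the bromo member: the nitrile oxide. Its carbon, C2, carries an isopropyl group and has a triple bond to N3, which bears the formal positive charge. N3 is bonded to O4, which bears the formal negative charge. The partner is an alkene with a double bond between C9 and C6. C9 carries a methyl group in both reactions, each alkene carbon has one hydrogen, and the two substituents are drawn trans.

Bond changes, also shared: C2-C9 forms and O4-C6 forms. C9-C6 drops to a single bond, and C2-N3 drops to a double bond. As drawn, no bond breaks outright, and neither formal charge remains in the product.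

The one changed group is on C6: a methyl group in the methyl member, a bromo group in the bromo member. That puts it directly on an atom that gains a bond.

Each product is an isoxazoline, a ring of five atoms running C2, N3, O4, C6, C9. The isopropyl group stays on C2, the methyl group stays on C9, and C6 keeps its methyl or bromo group. C6 and C9 are stereocentres in both products.

Each structure is optimised at B3LYP-D3(BJ)/def2-SVP, and the harmonic frequencies are computed on it at the same level; at 1.0 kcal/mol or less a gap counts as too close to call; all barriers here come from one level, B3LYP-D3(BJ)/def2-SVP, in the gas phase; both members' barriers are counted from the separated molecules; the free energies are for 298.15 K, each molecule taken as an ideal gas at 1 atm; the free energy, unlike the electronic energy, counts that two separate molecules give up free motion to reach one saddle point.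

In electronic energy the barrier is 10.0 kcal/mol for the methyl member and 10.6 kcal/mol for the bromo member; the gap, 0.6 kcal/mol, is too close to call.

For the methyl member the barrier in free energy is 22.8 kcal/mol, for the bromo member it is 24.0 kcal/mol; the methyl member's is the lower by 1.2 kcal/mol.

Between electronic energy and free energy the two barriers move by +12.8 kcal/mol (the methyl member) and +13.4 kcal/mol (the bromo member); the bromo member's barrier less the methyl member's makes a gap of +0.6 kcal/mol before the change and of +1.2 kcal/mol after, a move of 0.6 kcal/mol.

Among 781 counted pairs that 884 reactions of the class form, 13.0 kcal/mol is the median size of a barrier's move and 0.4 kcal/mol that of a gap's; eight of ten gaps move by 0.8 kcal/mol or less; of the 445 pairs whose gap is called in electronic energy, the order in free energy is the same in 367, the reverse in none and too close to call in 78; the count takes in this pair too.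

For a further pair of this class, the estimate of the gap in free energy is the gap in electronic energy, to within 0.8 kcal/mol in eight cases of ten; a single barrier is another matter: its median move, 13.0 kcal/mol, is at least twice the gap's, 0.4 kcal/mol; none of these numbers says how accurate the harmonic treatment is.

Here the gap moves by 0.6 kcal/mol, which is within the allowance of 0.8 kcal/mol; the order of the two is too close to call in electronic energy and called in free energy, with the methyl member the lower.

How often such an estimate holds was counted on some computed cases of the class; for further cases it may hold less often.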